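`[CH2:1]1[C@@:5]([O:4]C)([c:8]2ccccn2)[CH2:7][CH2:6][CH2:2][N:3]1c1nnc(N2CCC(CC2)N2CCCCC2)s1`

Start with the rings. A central piperidine carries a thiadiazole on its ring nitrogen N3; the far carbon of that thiadiazole bears the ring nitrogen of another piperidine, and that one holds a further piperidine, bonded through its nitrogen, at the carbon opposite its own nitrogen. C5 of the central ring bears a pyridine ring through C8 and a methoxy group through O4. Here is the drawing: `[CH2:1]1[C@@:5]([O:4]C)([c:8]2ccccn2)[CH2:7][CH2:6][CH2:2][N:3]1c1nnc(N2CCC(CC2)N2CCCCC2)s1`

You asked what the motion in this molecule costs, and the drawing tells you where to look: the atoms C5-C1-N3-C2-C6-C7 make up the moving part. What happens here is a piperidine ring passing out of its chair. Keep your eye on N3 and C5 as you read on: N3 is the atom bonded to the thiadiazole, and C5 is the ring carbon holding both the methoxy group and the pyridine ring. O4 on C5 is equatorial and C8 on C5 is axial in the starting chair, and the path starts from this chair, which need not be the lower one. The source of energies and coordinates is OrbMol v2, a neural network potential.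

The forecaster reasoned from the drawing alone. N3 gave its lone pair to the electron-poor thiadiazole and stood nearly flat, which softened the torsions around C1, N3 and C2, and the forecaster therefore put the cost of the transition state a little under that of cyclohexane. The pyridine ring on C5 seemed to suffer contacts with the axial hydrogen on C6 across the ring in the starting chair, though it was able to turn its edge to limit them, and leaving the chair was thought to splay it outward and relieve some of that pressure, taking a little off both the barrier and the end. Against this, the forecaster counted the gauche and eclipsing cost of the geminal pair as torsions at C5 passed through small values, along with the methoxy group losing its comfortable orientation. The remote piperidine tail was treated as a spectator. The forecaster settled on a barrier slightly under the cyclohexane baseline and a twist-boat lying modestly above the start.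

Here is what the calculation found. The zero is the starting minimum, with gas-phase electronic energy. The ring faces a barrier of 7.5 kcal/mol. The barrier belongs to a single initial conformer. The guess of 9.3 kcal/mol for the barrier ended up 1.8 kcal/mol too high. The ring starts as a chair and finishes as a boat-like form, and the end lies 1.6 kcal/mol above the start. The other chair lies beyond this step and was left out. For the end minus the start the forecast was 4.0 kcal/mol, 2.4 kcal/mol too high. That end minimum holds a return barrier of 5.9 kcal/mol. Follow the shape along the way: the total pucker of the ring goes from 0.53 Å in the chair to 0.54 Å at the top of the barrier and to 0.73 Å in the boat-like form. The sum of the three bond angles at N3 is about 350° in the chair, 358° at the top of the barrier and about 355° in the boat-like form. The potential mimics ωB97M-V in def2-TZVPD.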